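The question is this: for the step `O=Cc1cccc[c:8]1[N+:3]#[C-:2]>>O=Cc1cccc[c:8]1[C:2]#[N:3]`, how high is the barrier, how long are the two changing bonds at the transition state, and where on the path does that transition state stand?

The forecaster saw the drawn structures and the list of bonds that change, and it saw no number from the calculation. The drawing shows a ring of six carbons with a formyl group on one ring carbon. On the neighbouring ring carbon, C8, sits N3, which carries a formal plus charge and is triple-bonded to the terminal C2, which carries a formal minus charge. C8-N3 breaks and C8-C2 forms, so C2 ends on the ring and N3 becomes the terminal atom, still triple-bonded to C2. The formyl group stays as drawn. As drawn, from left to right, this step is a rearrangement of an isocyanide to a nitrile.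

The forecaster pictured the unit of N3 and C2 pivoting around C8, with all three atoms partly bonded in one bridged arrangement. The forecaster argued that the lone pair on C2 would have to bend round to attack C8 as C8-N3 stretched. The pi system of the ring should help the bridged, electron-deficient arrangement and should pull the barrier down somewhat. The neighbouring formyl group should draw electron density out of the ring, which should disfavour positive character on C8 and push the barrier up a little. The forecaster concluded with a single figure for the free-energy barrier. For the geometry it expected a roughly symmetric bridge. The forecaster reasoned that C8-N3 and C8-C2 would share one length, stretched for the first bond and still long for the second. It reasoned that the bridged geometry would lie between the two minima and that the transition state would be central.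

Now the energies. Unless something else is named, an energy here is a free energy (harmonic, 1 M) at B3LYP-D3(BJ)/def2-TZVP on geometries from B3LYP-D3(BJ)/def2-SVP in the gas phase, and a barrier is counted from the minimum at the reactant end of the path. The path has a single stage. The calculation finds a reaction energy of -20.5 kcal/mol in free energy (harmonic, 1 M) between the minima at the two ends of the path at B3LYP-D3(BJ)/def2-TZVP//B3LYP-D3(BJ)/def2-SVP in the gas phase. For the crossing itself, the computed profile has a barrier in free energy (harmonic, 1 M) above the minimum at the reactant end of the path at B3LYP-D3(BJ)/def2-TZVP//B3LYP-D3(BJ)/def2-SVP in the gas phase that comes to 38.1 kcal/mol. The blind forecast of 38.0 kcal/mol for the barrier in free energy (harmonic, 1 M) above the minimum at the reactant end of the path at B3LYP-D3(BJ)/def2-TZVP//B3LYP-D3(BJ)/def2-SVP in the gas phase was 0.1 kcal/mol too low, which counts as a hit.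

Next come the two bonds at C8. The path starts with C8-N3 at 1.38 Å at the reactant end of the path and passes through C8-N3 at 1.76 Å at the transition state. The forecast of 1.85 Å for C8-N3 was 0.09 Å too long, which counts as a hit. For the new bond, the path arrives at C8-C2 at 1.44 Å at the product end of the path, by way of C8-C2 at 1.65 Å at the transition state. The forecast of 1.85 Å for C8-C2 was 0.20 Å too long.

The remaining question is how far the two bonds have come. Charges are IAO charges and bond orders are Wiberg bond orders in the IAO basis, at B3LYP-D3(BJ)/def2-SVP. The optimised saddle point carries a C8-C2 bond order of 0.67 at the transition state beside a C8-N3 bond order of 0.47. C8-C2 has covered 60% of the way to its product bond order, and C8-N3 has covered 57% of the way to its product bond order. The two forming and breaking bonds have made 59% of their change in bond order on average. The blind forecast that the transition state would be central holds: the saddle point is central.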